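Look at what sits on the reacting atoms in `COc1cccc([N:7]=[N+:3]=[N-:1])c1.O=[N+]([O-])[CH:6]=[CH2:4]>>COc1cccc([N:7]2[N:3]=[N:1][CH2:4][C@@H:6]2[N+](=O)[O-])c1`. On the left you have an azide: N7 carries a benzene ring with a methoxy group meta to it, N3 stands in the middle with a formal plus charge, and N1 is the terminal nitrogen with a formal minus charge. The second molecule is small. C6 carries the nitro group, and C4 is a bare methylene end.

The step drawn here, read from left to right, is a 1,3-dipolar cycloaddition of an azide to an alkene.

What must change? Two bonds form, N7-C6 and N1-C4. C6-C4 drops to a single bond, and so does N7-N3. The product has a five-membered ring, with the aryl group on N7 and the nitro group on the neighbouring C6. At the saddle point the reacting atoms form a ring of five atoms.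

Where were the structures found? The saddle point and the minima on both sides were optimised at B3LYP-D3(BJ)/def2-SVP in gas phase, and every other level you meet today is a single point on those geometries. So two questions are open. How high is the barrier at each level, and how far apart do those numbers lie?

One convention comes before the numbers: unless something else is named, an energy here is an electronic energy at B3LYP-D3(BJ)/def2-SVP in the gas phase and a barrier is counted from the separated molecules.

Take the shifts in turn, starting with the level that changes the basis set alone. There, going from B3LYP-D3(BJ)/def2-SVP to B3LYP-D3(BJ)/6-31G(d)//B3LYP-D3(BJ)/def2-SVP, in electronic energy in the gas phase, lowers the barrier, counted from the separated molecules, by 1.5 kcal/mol. For a second functional on another basis set, going from B3LYP-D3(BJ)/def2-SVP to PBE0-D3(BJ)/def2-TZVP//B3LYP-D3(BJ)/def2-SVP, in electronic energy in the gas phase, raises the barrier, counted from the separated molecules, by 3.2 kcal/mol. For a third functional on yet another basis set, going from B3LYP-D3(BJ)/def2-SVP to M06-2X/6-311+G(d,p)//B3LYP-D3(BJ)/def2-SVP, in electronic energy in the gas phase, raises the barrier, counted from the separated molecules, by 4.8 kcal/mol.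

And the barriers themselves? The calculation starts from a 9.5 kcal/mol barrier at B3LYP-D3(BJ)/def2-SVP in the gas phase, in electronic energy, above the separated molecules. With the basis set changed, you have an 8.0 kcal/mol barrier at B3LYP-D3(BJ)/6-31G(d)//B3LYP-D3(BJ)/def2-SVP in the gas phase, in electronic energy, above the separated molecules. With the second functional, the step has a 12.7 kcal/mol barrier at PBE0-D3(BJ)/def2-TZVP//B3LYP-D3(BJ)/def2-SVP in the gas phase, in electronic energy, above the separated molecules. With the third, you are looking at a 14.3 kcal/mol barrier at M06-2X/6-311+G(d,p)//B3LYP-D3(BJ)/def2-SVP in the gas phase, in electronic energy, above the separated molecules.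

What about the product end of the path? Keep the same order of levels. You begin with a -29.5 kcal/mol reaction energy at B3LYP-D3(BJ)/def2-SVP in the gas phase, in electronic energy, between the separate, relaxed molecules of the two sides. Then comes a -30.6 kcal/mol reaction energy at B3LYP-D3(BJ)/6-31G(d)//B3LYP-D3(BJ)/def2-SVP in the gas phase, in electronic energy, between the separate, relaxed molecules of the two sides. Next you have a -32.1 kcal/mol reaction energy at PBE0-D3(BJ)/def2-TZVP//B3LYP-D3(BJ)/def2-SVP in the gas phase, in electronic energy, between the separate, relaxed molecules of the two sides. The list closes with a -32.9 kcal/mol reaction energy at M06-2X/6-311+G(d,p)//B3LYP-D3(BJ)/def2-SVP in the gas phase, in electronic energy, between the separate, relaxed molecules of the two sides.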